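`C[N:3]([Cl:5])[B-:4]1([c:7]2ccc(F)cc2)OCCO1`

Start with what sits around the reacting atoms. N3 carries a methyl group and a chlorine, Cl5, and it is bonded directly to B4. B4 bears the formal negative charge. Besides N3, it holds two oxygens of a ring and the aryl carbon C7, and that aryl ring carries a fluorine across from C7. The aryl group and the chlorine therefore sit on neighbouring atoms. The whole step as drawn is `C[N:3]([Cl:5])[B-:4]1([c:7]2ccc(F)cc2)OCCO1>>C[N:3]([B:4]1OCCO1)[c:7]1ccc(F)cc1.[Cl-:5]`.

As drawn, from left to right, this step is a shift of carbon from boron to nitrogen with loss of chloride.

Three bonds change: C7-N3 forms, while C7-B4 and N3-Cl5 break. On the right, N3 holds the methyl group, the aryl ring and boron, and boron is neutral with N3 and two oxygens as neighbours.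

The forecaster reasoned that boron should release C7 readily because the negative charge and the two ring oxygens would help it become neutral. The forecaster expected the aryl ring to be a good migrating group. It thought the weak nitrogen-chlorine bond should give way easily. The forecaster argued that the continuum should stabilise the departing chloride. The forecaster concluded from these points how high the barrier should be.

The forecaster expected the step to run downhill. It reasoned that a weak nitrogen-chlorine bond and a relatively weak carbon-boron bond would be traded for a strong carbon-nitrogen bond. It expected further gain from a neutral boron with added oxygen donation and from a free chloride stabilised by the continuum. It thought the nitrogen lone pair should conjugate with the new aryl group.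

Now the calculation, where the level is ωB97M-V/def2-TZVP//B3LYP-D3(BJ)/ma-def2-SVP (with p functions on hydrogen) in a conductor-like polarizable continuum model of tetrahydrofuran, the energies are given in electronic energy and a barrier is counted from the reactant at its lowest located minimum, unless something else is named; the geometries were optimised in that medium too. The climb to the saddle point comes out as a 21.1 kcal/mol barrier in electronic energy above the reactant at its lowest located minimum at ωB97M-V/def2-TZVP//B3LYP-D3(BJ)/ma-def2-SVP (with p functions on hydrogen) in a conductor-like polarizable continuum model of tetrahydrofuran.

The blind forecast of 12.0 kcal/mol for the barrier in electronic energy above the reactant at its lowest located minimum at ωB97M-V/def2-TZVP//B3LYP-D3(BJ)/ma-def2-SVP (with p functions on hydrogen) in a conductor-like polarizable continuum model of tetrahydrofuran was 9.1 kcal/mol too low.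

The path has a starting point of its own, and the computed count from there is a 21.1 kcal/mol barrier in electronic energy above the minimum at the reactant end of the path at ωB97M-V/def2-TZVP//B3LYP-D3(BJ)/ma-def2-SVP (with p functions on hydrogen) in a conductor-like polarizable continuum model of tetrahydrofuran.

How far does the number depend on the method used for the energy? Keeping the structures of the saddle point and of the minima on both sides as B3LYP-D3(BJ)/ma-def2-SVP (with p functions on hydrogen) gave them, the barrier in electronic energy above the reactant at its lowest located minimum in a conductor-like polarizable continuum model of tetrahydrofuran is 11.2 kcal/mol at B3LYP-D3(BJ)/ma-def2-SVP (with p functions on hydrogen), 13.8 kcal/mol at B3LYP-D3(BJ)/def2-TZVP, 22.0 kcal/mol at M06-2X/def2-TZVP and 21.1 kcal/mol at ωB97M-V/def2-TZVP.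

That leaves where the step leads. The path closes with a -64.6 kcal/mol reaction energy in electronic energy between the minima at the two ends of the path at ωB97M-V/def2-TZVP//B3LYP-D3(BJ)/ma-def2-SVP (with p functions on hydrogen) in a conductor-like polarizable continuum model of tetrahydrofuran. The step also carries a -73.7 kcal/mol reaction energy in electronic energy between the minima at the two ends of the path at B3LYP-D3(BJ)/ma-def2-SVP (with p functions on hydrogen) in a conductor-like polarizable continuum model of tetrahydrofuran. The separated species show a -60.6 kcal/mol reaction energy in electronic energy between the separate, relaxed molecules of the two sides at ωB97M-V/def2-TZVP//B3LYP-D3(BJ)/ma-def2-SVP (with p functions on hydrogen) in a conductor-like polarizable continuum model of tetrahydrofuran.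

The blind forecast of -45.0 kcal/mol for the reaction energy in electronic energy between the separate, relaxed molecules of the two sides at ωB97M-V/def2-TZVP//B3LYP-D3(BJ)/ma-def2-SVP (with p functions on hydrogen) in a conductor-like polarizable continuum model of tetrahydrofuran was 15.6 kcal/mol too high.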